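Start with the groups on the reacting atoms in `C[c:6]1[n:1][n:9][cH:2][n:11][n:10]1.CS[C:3]#[C:4]C>>CS[C:3]1=[C:4](C)[C@H:2]2[N:9]=[N:1][C@:6]1(C)[N:10]=[N:11]2`. In the six-membered ring, C6 carries a methyl group and C2 a hydrogen. Each of these two carbons sits between two ring nitrogens: N1 and N10 flank C6, while N9 and N11 flank C2. In the alkyne, C3 carries the methylthio group and C4 a methyl group.

Which bonds must change? Two bonds form, C6-C3 and C2-C4. The product is drawn with a double bond at C3-C4 and double bonds at N1-N9 and N10-N11, and all four nitrogens stay in the bicycle.

As drawn, from left to right, this step is a Diels-Alder reaction of an azine with an alkyne.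

What would one expect from these structures alone? The forecaster reasoned that the ring would supply the low-lying empty orbital and that the alkyne would supply the electrons. It reasoned that the sulfur on C3 should raise the filled orbital of the triple bond and bring the barrier down. The forecaster expected the methyl group on C6 to slow the reaction slightly, and it expected some cost from joining C3 to C6. The forecaster reasoned that the new sigma and pi bonds would be paid for by the lost ring pi bonds and the triple bond. It concluded that the step should run clearly downhill.

How high is the saddle point? What follows is electronic energy at ωB97M-V/def2-TZVP on geometries from B3LYP-D3(BJ)/def2-SVP in the gas phase, with each barrier counted from the separated molecules, wherever nothing else is named. The climb comes out as an 18.7 kcal/mol barrier at ωB97M-V/def2-TZVP//B3LYP-D3(BJ)/def2-SVP in the gas phase, in electronic energy, above the separated molecules. The blind forecast of 18.0 kcal/mol for the barrier in electronic energy above the separated molecules at ωB97M-V/def2-TZVP//B3LYP-D3(BJ)/def2-SVP in the gas phase was 0.7 kcal/mol too low, which counts as a hit.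

What happens to this height in other kinds of energy? Zero-point energy brings a 20.0 kcal/mol barrier at ωB97M-V/def2-TZVP//B3LYP-D3(BJ)/def2-SVP in the gas phase, in electronic energy with zero-point energy, above the separated molecules. Enthalpy brings a 19.1 kcal/mol barrier at ωB97M-V/def2-TZVP//B3LYP-D3(BJ)/def2-SVP in the gas phase, in enthalpy, above the separated molecules. The free energy of activation is the difference in Gibbs free energy between the saddle point and its starting point, the quantity that enters the rate of a step. The harmonic treatment yields a 34.3 kcal/mol barrier at ωB97M-V/def2-TZVP//B3LYP-D3(BJ)/def2-SVP in the gas phase, in free energy (harmonic, 1 atm), above the separated molecules. The treatment of the low modes after Grimme yields a 34.3 kcal/mol barrier at ωB97M-V/def2-TZVP//B3LYP-D3(BJ)/def2-SVP in the gas phase, in free energy (low modes after Grimme, 1 atm), above the separated molecules. A change of standard state leads to a 32.5 kcal/mol barrier at ωB97M-V/def2-TZVP//B3LYP-D3(BJ)/def2-SVP in the gas phase, in free energy (low modes after Grimme, 1 M), above the separated molecules.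

From where is the climb counted? The two partners also form a complex, and this minimum is a second zero. Measured from it, the calculation has a 24.6 kcal/mol barrier at ωB97M-V/def2-TZVP//B3LYP-D3(BJ)/def2-SVP in the gas phase, in electronic energy, above the complex of the two partners. The same zero carries a 27.4 kcal/mol barrier at ωB97M-V/def2-TZVP//B3LYP-D3(BJ)/def2-SVP in the gas phase, in free energy (low modes after Grimme, 1 atm), above the complex of the two partners. Counted from the complex of the two partners the barrier in electronic energy at B3LYP-D3(BJ)/def2-SVP in the gas phase is 8.4 kcal/mol higher than counted from the separated molecules. Keep basis-set superposition in mind: with a double-zeta basis, partners that sit close use each other's basis functions, so the complex and the saddle point both come out a few kcal/mol too low relative to the separated molecules.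

Where does the step lead? The path has a reaction energy of -32.7 kcal/mol at ωB97M-V/def2-TZVP//B3LYP-D3(BJ)/def2-SVP in the gas phase, in electronic energy, between the minima at the two ends of the path. The same path shows a reaction energy of -30.8 kcal/mol at B3LYP-D3(BJ)/def2-SVP in the gas phase, in electronic energy, between the minima at the two ends of the path. The step has a reaction energy of -38.7 kcal/mol at ωB97M-V/def2-TZVP//B3LYP-D3(BJ)/def2-SVP in the gas phase, in electronic energy, between the separate, relaxed molecules of the two sides. The blind forecast of -28.0 kcal/mol for the reaction energy in electronic energy between the separate, relaxed molecules of the two sides at ωB97M-V/def2-TZVP//B3LYP-D3(BJ)/def2-SVP in the gas phase was 10.7 kcal/mol too high.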